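On the pyrone `O=c1o[cH:6][c:5](C(F)(F)F)[cH:1][cH:9]1`, C6 sits next to the ring oxygen, C9 sits next to the carbonyl carbon, and the trifluoromethyl group sits on C5. On the alkyne `c1csc([C:4]#[CH:7])c1`, C4 carries the thiophene ring and C7 carries a hydrogen. The step as drawn is `O=c1o[cH:6][c:5](C(F)(F)F)[cH:1][cH:9]1.c1csc([C:4]#[CH:7])c1>>O=C1O[C@H:6]2[C:5](C(F)(F)F)=[CH:1][C@@H:9]1[C:4](c1cccs1)=[CH:7]2`.

As drawn, from left to right, this step is a Diels-Alder reaction of a 2-pyrone with an alkyne.

Two bonds form, C9-C4 and C6-C7. C6 and C9 become the bridgehead carbons of a bicycle, with the carbonyl carbon and the ring oxygen as one bridge. In the drawn product C1-C5 rises to a double bond, while C9-C1 and C5-C6 drop to single bonds and C4-C7 drops from a triple to a double bond.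

The forecaster reasoned that the trifluoromethyl group and the lactone carbonyl would pull density out of the ring, and that C6 would be its most electrophilic end. It reasoned that C7 would carry the larger share of nucleophilic character and would be the more open alkyne carbon. The forecaster concluded that C6-C7 should change before C9-C4. The forecaster judged the pyrone too weakly polarized for a zwitterion, and it expected the two bonds to close in a single stage. The forecaster expected a moderately exothermic reaction, so the transition state should be central. The forecaster argued that the trifluoromethyl group would help the addition along, but it thought the barrier would stay demanding.

Now to the calculation, and first a word on terms: the level is B3LYP-D3(BJ)/def2-SVP in the gas phase and the energies are given in electronic energy, unless something else is named; a barrier is counted from the complex of the two partners. Charges are IAO charges and bond orders are Wiberg bond orders in the IAO basis.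

Where does the transition state lie on the way? The transition state lies at 21% of the stretch of the path in which the bonds change.

At that saddle point, the bonds to read are C9-C4 and C6-C7. At 21% of the stretch of the path in which the bonds change the electronic energy at B3LYP-D3(BJ)/def2-SVP in the gas phase is 22.3 kcal/mol above the complex of the two partners, with C9-C4 at 3.25 Å (bond order 0.09), C6-C7 at 1.85 Å (0.55). At the transition state, C9-C4 is less advanced than C6-C7. For the position of the saddle point, the blind forecast that the transition state would be central does not hold: the two forming bonds have made 32% of their change in bond order at the transition state, on average: by that measure (under 40% early, over 60% late) it is early; where it lies on the way, in per cent of the stretch, is another measure.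

This saddle point carries a 30.7 kcal/mol barrier in electronic energy above the complex of the two partners at ωB97M-V/def2-TZVP//B3LYP-D3(BJ)/def2-SVP in the gas phase. The path itself has a 22.3 kcal/mol barrier in electronic energy above the complex of the two partners at B3LYP-D3(BJ)/def2-SVP in the gas phase. The blind forecast of 27.0 kcal/mol for the barrier in electronic energy above the complex of the two partners at B3LYP-D3(BJ)/def2-SVP in the gas phase came out 4.7 kcal/mol too high.

Do the two new bonds change together or one after the other? C6-C7 is half changed at 19% of the stretch of the path in which the bonds change, while C9-C4 is half changed at 75% of that stretch. The blind forecast that C6-C7 would change before C9-C4 along the path holds: along the path C6-C7 changes before C9-C4. On the shape of the path, the forecast that the path would run in one stage does not hold: the path runs in two stages through a single transition state, with no minimum between them.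

The atoms to watch at the close of the stretch are again C9, C4, C6 and C7. At 100% of the stretch of the path in which the bonds change the electronic energy at B3LYP-D3(BJ)/def2-SVP in the gas phase is 13.0 kcal/mol below the complex of the two partners, with C9-C4 at 1.62 Å (bond order 0.89), C6-C7 at 1.52 Å (0.98). At 100% of that stretch the path is not yet at its end: the energy there lies 17.6 kcal/mol above the minimum at the product end of the path. The step as a whole comes to a -30.6 kcal/mol reaction energy in electronic energy between the minima at the two ends of the path at B3LYP-D3(BJ)/def2-SVP in the gas phase.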